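Exam question: how does the reaction `C[C:4](C)=[CH:2]O.C[N:1](N)[CH3:8]>>C[C:4](C)([C@@H:2](O)[CH3:8])[N:1](C)N` run, and what does it cost?

C4 carries two methyl groups and is double-bonded to C2, which bears a hydroxyl group and one hydrogen. N1 carries an amino group, a methyl group and the methyl carbon C8. Comparing the two sides of the reaction, C8-C2 forms, N1-C4 forms, C8-N1 breaks, and C4-C2 drops to a single bond. The methyl group of C8 thus moves from N1 to C2. At the transition state the reacting atoms N1, C4, C2 and C8 form a ring of four atoms.

From the structures the forecaster reasoned that moving a saturated carbon through a four-membered cyclic arrangement would cost dearly. It reasoned that the methyl group would have to be bonded in part to both N1 and C2 at the crest. The forecaster thought that N1-C4 would get no natural push because both the enol carbon and the hydrazine nitrogen would be nucleophilic. The forecaster expected N1 to lean on the double bond with its lone pair at small cost. It expected the methyl shift to wait for the N1-C4 contact. The forecaster concluded that N1-C4 would form earlier than C8-C2. It judged that the methyl transfer would dominate the crest and that the transition state would be late. It pictured the nitrogen attack and the methyl hop as separable motions and expected a path in two stages.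

For the numbers that come next, unless something else is named, an energy here is an electronic energy at B3LYP-D3(BJ)/def2-SVP in the gas phase, and a barrier is counted from the complex of the two partners. Bond orders are Wiberg bond orders in the IAO basis.

Take the contact between N1 and C4: at 25% of the stretch of the path in which the bonds change the electronic energy at B3LYP-D3(BJ)/def2-SVP in the gas phase is 61.0 kcal/mol above the complex of the two partners, with C8-C2 at 2.72 Å (bond order 0.02), N1-C4 at 1.80 Å (0.49), C8-N1 at 1.51 Å (0.96). At this level, and counted from the complex, it costs more for N1 to lean on the double bond than the forecaster expected.

Do the bonds change together or one after the other? N1-C4 reaches half of its change at 25% of the stretch of the path in which the bonds change; C8-N1 reaches half of its change at 59% of that stretch; C8-C2 reaches half of its change at 67% of that stretch. Along the path C8-N1 lags behind N1-C4. Concerning the sequence, the blind forecast that N1-C4 would change before C8-C2 along the path holds: along the path N1-C4 changes before C8-C2.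

Where does the transition state lie? The transition state comes at 60% of the stretch of the path in which the bonds change. N1-C4 is further along than C8-C2 at the transition state, and at the transition state, N1-C4 is further along than C8-N1. The blind forecast that the transition state would be late holds: judged by how far the bond changes have come, the transition state is late. As to the form of the path, the forecast that the path would run in two stages does not hold: the path has a single stage.

How high is the crest? The calculation gives a barrier in electronic energy above the complex of the two partners at ωB97M-V/def2-TZVP//B3LYP-D3(BJ)/def2-SVP in the gas phase that comes to 91.7 kcal/mol. Beside it stands a barrier in electronic energy above the complex of the two partners at B3LYP-D3(BJ)/def2-SVP in the gas phase that comes to 89.6 kcal/mol. On the height, the blind forecast of 62.0 kcal/mol for the barrier in electronic energy above the complex of the two partners at B3LYP-D3(BJ)/def2-SVP in the gas phase was 27.6 kcal/mol too low.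

Now take the bond C8-C2: at 76% of the stretch of the path in which the bonds change the electronic energy at B3LYP-D3(BJ)/def2-SVP in the gas phase is 81.7 kcal/mol above the complex of the two partners, with C8-C2 at 2.33 Å (bond order 0.64), N1-C4 at 1.49 Å (0.93), C8-N1 at 2.14 Å (0.23). At 76% of that stretch the path is not yet at its end: the energy there lies 96.7 kcal/mol above the minimum at the product end of the path. The step has a reaction energy in electronic energy between the minima at the two ends of the path at B3LYP-D3(BJ)/def2-SVP in the gas phase that comes to -15.0 kcal/mol.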